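The question is how high the barrier of the step `n1(C[C@H](C)N)ncc2ccc([c:8]([Cl:1])c12)Cl.c1(cc[c:7]([O-:6])cc1)F>>[c:8]1([O:6][c:7]2ccc(F)cc2)c(ccc2cnn(c12)C[C@@H](N)C)Cl.[Cl-:1]` stands and how long C8-O6 and C8-Cl1 are at its transition state.

At first sight of the structures the forecaster thought that the phenoxide oxygen O6 would attack the ring carbon C8 and displace chloride. The drawing shows an attack by an anionic nucleophile on an aromatic carbon that bears a halogen. As drawn, C8 carries Cl1 in the substrate, and O6 sits on C7 of the 4-fluorophenoxide and bears its negative charge. Two bonds change as drawn: C8-O6 forms and C8-Cl1 breaks.

The forecaster reasoned that the ring was only moderately activated, with just the neighbouring chlorine and the mild pull of the fused ring to help. It expected a single step, with oxygen arriving as chloride left. Chloride should be a fair leaving group, so the forecaster expected a moderately stretched carbon-chlorine bond and a largely formed carbon-oxygen bond at the transition state. The para fluorine should weaken the phenoxide slightly as a donor, but the forecaster judged it to remain a strong, bare nucleophile. The forecaster expected the primary amine of the side chain to bind the phenoxide oxygen firmly in the reactants. It reasoned that much of this binding would be lost at the saddle point, since charge would move into the ring and onto the departing chlorine. It thought that the side chain might assist somewhat near C8. The forecaster inferred its barrier from these points.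

The origin of both geometries and energies is OrbMol v2, which is a neural network potential. Gas-phase electronic energy is meant, measured from the partners' complex, where nothing else is named. For the step as drawn, the calculation yields a barrier that comes to 17.0 kcal/mol. The blind forecast of 24.0 kcal/mol for the barrier turned out 7.0 kcal/mol too high. The step as a whole comes with a reaction energy of -17.3 kcal/mol from the first minimum to the last, where the products remain together as one complex. The path started from a single starting conformer.

Now the transition state itself. Bond orders (Wiberg) and charges were computed with GFN2-xTB. At the transition state the calculation shows a bond order of 0.45 for C8-O6 in the transition structure, a bond order of 0.87 for C8-Cl1 and a bond order of 1.21 for C7-O6.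

The product shows C8-O6 of length 1.37 Å at the path's product end, while the saddle point shows C8-O6 measuring 1.82 Å at the saddle. The guess of 1.80 Å for C8-O6 came out 0.02 Å too short. The reactant shows C8-Cl1 at 1.72 Å in the path's first minimum, and the saddle point shows C8-Cl1 measuring 1.81 Å at the transition state. The guess of 2.05 Å for C8-Cl1 lay 0.24 Å too long. The potential aims to copy ωB97M-V with def2-TZVPD. A correction fitted to DFT on steps of this kind lowered the energy of the saddle point by three tenths of a kcal/mol.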